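`COc1ccc([N:3]2[CH2:5][C:6]2(C#N)C#N)cc1>>COc1ccc([N+:3](=[CH2:5])[C-:6](C#N)C#N)cc1`

`N#C[C:6]1(C#N)[CH2:5][N:3]1c1c(F)c(F)c(F)c(F)c1F>>N#C[C-:6](C#N)[N+:3](c1c(F)c(F)c(F)c(F)c1F)=[CH2:5]`

The two reactions drawn here belong to one class: read from left to right, each is a ring opening of an aziridine to an azomethine ylide.

In the 4-methoxyphenyl member and the pentafluorophenyl member alike, the starting material is an aziridine, a three-membered ring made of N3, C5 and C6. C5 is a plain methylene carbon with two hydrogens on it. C6 carries two cyano groups and no hydrogen. The bond changes are the same in both reactions. C6-C5, the carbon-carbon bond of the ring, breaks, and no new bond forms between atoms that were apart. N3-C5 rises to a double bond. N3 keeps both carbons as neighbours, so the ring is gone and the three atoms remain in one open chain, running from C5 through N3 to C6.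

The one group that is changed is the aryl ring on N3. It sits directly on the nitrogen, which is bonded to both ends of the breaking bond. The 4-methoxyphenyl member has a benzene ring with a methoxy group para to N3. The pentafluorophenyl member has a benzene ring with a fluorine on each of the five remaining ring carbons.

Each product is an azomethine ylide: a methylene end at C5, a formal plus charge on N3 with its aryl ring in place, and a formal minus charge on C6, which keeps both cyano groups.

Either member's barrier starts from the reactant at its lowest located minimum; the numbers compared are electronic energies in the gas phase; the energies at both levels rest on the geometries optimised at B3LYP-D3(BJ)/def2-SVP; which barrier is the lower is said only for gaps over 1.0 kcal/mol.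

At B3LYP-D3(BJ)/def2-SVP one finds a barrier of 23.8 kcal/mol for the 4-methoxyphenyl member and of 29.2 kcal/mol for the pentafluorophenyl member, a gap of 5.4 kcal/mol with the 4-methoxyphenyl member as the lower.

The barriers at B3LYP-D3(BJ)/def2-TZVP are 24.4 kcal/mol for the 4-methoxyphenyl member and 30.2 kcal/mol for the pentafluorophenyl member; the gap is 5.8 kcal/mol, and the lower barrier is the 4-methoxyphenyl member's.

With the change of level the 4-methoxyphenyl member's barrier moves by +0.6 kcal/mol and the pentafluorophenyl member's by +1.0 kcal/mol; with its sign, as the pentafluorophenyl member's barrier less the 4-methoxyphenyl member's, the gap reads +5.4 kcal/mol and then +5.8 kcal/mol: a move of 0.4 kcal/mol.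

With 90 pairs of 50 reactions of this class counted, the sizes of the moves have these medians: 0.6 kcal/mol for a barrier, 0.1 kcal/mol for a gap; for eight of ten gaps the move is 0.1 kcal/mol or less; among the 16 pairs with a called gap at B3LYP-D3(BJ)/def2-SVP the order is the same at B3LYP-D3(BJ)/def2-TZVP for 14, the other way round for none and too close to call for 2; this pair is one of those counted.

Turning to a further pair of the class, what the gap is at B3LYP-D3(BJ)/def2-SVP serves as the estimate at B3LYP-D3(BJ)/def2-TZVP, and 0.1 kcal/mol is what eight of ten keep within; a barrier by itself moves by 0.6 kcal/mol in the median, at least twice as far as a gap (0.1 kcal/mol); these numbers leave aside how near either level comes to the truth.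

For this pair the gap's move is 0.4 kcal/mol: beyond the 0.1 kcal/mol of eight in ten; the 4-methoxyphenyl member has the lower barrier at B3LYP-D3(BJ)/def2-SVP and at B3LYP-D3(BJ)/def2-TZVP alike: the order holds.

How often such an estimate holds was counted on some computed cases of the class; for further cases it may hold less often.

B3LYP-D3(BJ)/def2-TZVP puts the barriers too low: on the same geometries ωB97M-V/def2-TZVP gives 31.7 kcal/mol for the 4-methoxyphenyl member and 38.5 kcal/mol for the pentafluorophenyl member.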